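`O=C(c1cccc([C:4]2=[CH:8][C:1](=[O:7])[C:2](=[O:9])[O:5]2)c1)C(F)(F)F>>O=C(c1cccc([C:4]([CH:8]=[C:1]=[O:7])=[O:5])c1)C(F)(F)F.[C-:2]#[O+:9]`

`c1cc(-c2ccncc2)cc([C:4]2=[CH:8][C:1](=[O:7])[C:2](=[O:9])[O:5]2)c1>>c1cc(-c2ccncc2)cc([C:4]([CH:8]=[C:1]=[O:7])=[O:5])c1.[C-:2]#[O+:9]`

The pair shown is made of two reactions of a single class: from left to right as drawn, a loss of carbon monoxide from a furan-2,3-dione to an alpha-oxoketene each time.

Both reactions work on the same core. On the left-hand side of each stands a single molecule with a five-membered ring that holds one oxygen, two adjacent carbonyl groups and one carbon-carbon double bond, and a benzene ring is attached to that ring. In the labels, the ring runs C4, C8, C1, C2, O5 and back to C4; O7 is the carbonyl oxygen on C1, O9 the one on C2, and the benzene ring sits on C4. On the right-hand side of each stand two molecules: carbon monoxide, made up of C2 and O9, and an open chain in which the benzene ring carries the ketone carbon C4, with O5 as its oxygen, joined through C8 to the ketene unit of C1 and O7.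

O5-C2 breaks and C2-C1 breaks, so the ring is gone. O5-C4 rises to a double bond, C1-C8 rises to a double bond, and C8-C4 drops to a single bond. C2-O9 rises to a triple bond.

The one change between the reactions is the group on the benzene ring: the trifluoroacetyl member carries a trifluoroacetyl group there, the 4-pyridyl member a 4-pyridyl ring. On both sides of each reaction this group sits meta to the bond between the benzene ring and C4. It stands further off, on no atom whose bonds change and on no neighbour of one.

Neither kind of energy has structures of its own: structures and harmonic frequencies are those of B3LYP-D3(BJ)/def2-SVP; the four reaction energies are computed at B3LYP-D3(BJ)/def2-SVP for the gas phase; lower means further towards the negative; at 1.0 kcal/mol or less apart, two reaction energies are too close to call; both reaction energies are defined alike: the difference between the separate, relaxed molecules of the two sides, with the left-hand side subtracted; free energy is meant at 298.15 K, with each molecule as an ideal gas at 1 atm; one molecule ends as two in both reactions: translation and rotation are gained at the cost of vibration, a gain of entropy that the free energy counts and the electronic energy does not.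

The trifluoroacetyl member has a reaction energy of 21.0 kcal/mol in electronic energy, the 4-pyridyl member one of 22.0 kcal/mol: too close to call, the difference being 1.0 kcal/mol.

The reaction energies in free energy are 4.7 kcal/mol (the trifluoroacetyl member) and 6.0 kcal/mol (the 4-pyridyl member): a difference of 1.3 kcal/mol, and the trifluoroacetyl member lies lower.

Subtracting the trifluoroacetyl member's reaction energy from the 4-pyridyl member's gives the energy of a formal exchange: the 4-pyridyl member's reaction forwards, the trifluoroacetyl member's backwards.

The step from electronic energy to free energy changes the reaction energy of the trifluoroacetyl member by -16.3 kcal/mol and that of the 4-pyridyl member by -16.0 kcal/mol: the difference goes from +1.0 kcal/mol to +1.3 kcal/mol, a change of 0.3 kcal/mol.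

For 341 pairs from 235 reactions of the class, 0.3 kcal/mol is the median size of a difference's change, 15.7 kcal/mol that of a reaction energy's shift; in eight pairs out of ten the change is 0.6 kcal/mol or less; for the 196 pairs that can be ranked in electronic energy, the ranking in free energy is the same in 188, reversed in none and too close to call in 8; this pair was itself counted.

For one more pair from the class, take the difference as it stands in electronic energy and use that value in free energy: eight pairs out of ten stay within 0.6 kcal/mol; in 188 of the 196 ranked pairs the lower member stays the same; one reaction energy alone shifts by 15.7 kcal/mol in the median, at least double the 0.3 kcal/mol of a difference; what is measured is the change of the kind of energy, not the error of the harmonic treatment.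

In this pair the difference changes by 0.3 kcal/mol, within the rule's 0.6 kcal/mol; no ranking can be given in electronic energy; in free energy the trifluoroacetyl member is the lower.

How often such an estimate holds was counted on some computed cases of the class; for further cases it may hold less often.

For steps of this kind the more reliable ωB97M-V/def2-TZVP puts the electronic reaction energy about 8 kcal/mol lower than B3LYP-D3(BJ)/def2-SVP does, which would make it about +13 kcal/mol for the trifluoroacetyl member and about +14 kcal/mol for the 4-pyridyl member. In free energy that makes about -3 kcal/mol for the trifluoroacetyl member and about -2 kcal/mol for the 4-pyridyl member, which is downhill, not uphill.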